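The question is which bond of this three-membered ring breaks, what structure results, and how high the barrier of that step stands. In the labelled reactant, `N#C[C:2]1(C#N)[CH2:3][N:5]1c1ccc(C(F)(F)F)cc1`, two cyano groups sit on C2, C3 is a methylene carbon with no other substituent, and N5 carries a phenyl ring with a trifluoromethyl group para to the nitrogen. The ring of this reactant holds three atoms, two carbons and a nitrogen, and the drawing shows no formal charge anywhere. C2 bears no hydrogen, and both hydrogens of the methylene group stand on C3. The product as drawn is `N#C[C-:2](C#N)[N+:5](c1ccc(C(F)(F)F)cc1)=[CH2:3]`. Its atoms are those of the reactant, so the step is an isomerisation of one molecule. Read bond by bond, the two drawings differ in two places. C2-C3 breaks, so the ring is gone and an open chain remains, with N5 in the middle between C2 and C3. N5-C3 rises to a double bond, which leaves C3 as a methylene end on N5. C2 stays singly bonded to N5 and keeps both cyano groups, and N5 keeps its aryl ring. No new bond forms between atoms that were apart in the reactant. The formal charges of the product stand on these same atoms: plus on N5 and minus on C2. In the bookkeeping of the drawing, the electron pair of the broken bond stays on C2, and the lone pair of N5 supplies the second bond to C3. The result is one structure carrying both charges, joined at N5 and C2 by a single bond. What remains is the height of the barrier between the closed ring and the open chain.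

Each number in a solvent rests on single points at the gas-phase geometries, in electronic energy at B3LYP-D3(BJ)/def2-SVP, and is set against the gas phase; the barrier is counted from the minimum at the reactant end of the path; up to 0.5 kcal/mol counts as about the same. In the calculation, the ring opening has a barrier of 25.0 kcal/mol in the gas phase. Acetonitrile lowers the barrier by 2.2 kcal/mol in the conductor-like model and lowers it by 2.0 kcal/mol in SMD. Toluene lowers the barrier by 1.0 kcal/mol in the conductor-like model and lowers it by 1.3 kcal/mol in SMD. In the conductor-like model the barrier comes out 1.2 kcal/mol lower in acetonitrile than in toluene. The charges are IAO charges. The labelled atoms are C2, the carbon with the two cyano groups, C3, the methylene carbon, and N5, the nitrogen with the aryl ring; C2-C3 breaks and N5-C3 rises to a double bond. The labelled atoms bear 0.15 e less charge, whatever its sign, at the transition state than at the reactant end of the path. Take 100 steps computed alike whose labelled atoms bear over 0.10 e less charge, signs aside, at the transition state: acetonitrile in the conductor-like model lowers the barrier in 31 of them, leaves it about the same in 35 and raises it in 34; this step is among the 31 with the lower barrier; in SMD acetonitrile lowers this step's barrier. This step's gas-phase barrier is better taken from ωB97M-V/def2-TZVP, which on the same geometries gives 33.2 kcal/mol.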